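The forecaster thought first of a thermal cycloaddition between a three-nitrogen dipole and a plain terminal alkene. The forecaster reasoned that the cyano group pulls electron density out of the nitrogen chain. The alkene's alkoxymethyl group was expected to matter hardly at all. Neither molecule should then be strongly polarised, in the forecaster's view. The forecaster expected the two new bonds to close in one event with a mild imbalance between them. The forecaster reasoned that the cyanomethyl group would make the nitrogen chain the electrophilic component. The internal alkene carbon was thought, probably mistakenly, to be the more nucleophilic one (in such an alkene that is normally the terminal carbon), so on that premise the contact from the terminal nitrogen to the internal carbon should be the shorter of the two. The other contact would then be the longer one, though the forecaster expected the difference to stay small.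

For the barrier, the forecaster reasoned that an unactivated alkene gives no help and that the nitrogen chain would have to bend on the way up. The cyano group was expected to help slightly. On the look of the saddle point, the forecaster reasoned that the reaction would be only mildly exothermic, so the guessed position was central.

Now the structures, for my own bookkeeping. To fix names, partner A is `N#CC[N:7]=[N+:5]=[N-:6]`, which bears N5, N6 and N7, and partner B is `[CH2:9]=[CH:1]COC`, which bears C1 and C9. The labelled reaction is `N#CC[N:7]=[N+:5]=[N-:6].COC[CH:1]=[CH2:9]>>COC[C@@H:1]1[N:6]=[N:5][N:7](CC#N)[CH2:9]1`. N7 carries the cyanomethyl group, N5 is the middle nitrogen and N6 the free end. C9 is the methylene end of the alkene, and C1 carries the methoxymethyl group. N7-C9 forms and N6-C1 forms, so the product `COC[C@H:1]1[CH2:9][N:7](CC#N)[N:5]=[N:6]1` holds a five-membered ring. In the product as drawn, N7-N5 drops to a single bond and C9-C1 drops to a single bond as well.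

On to the computed path. As to its course, the path runs in one stage. The reacting atoms make a ring of five atoms at the saddle point. The optimised saddle point has N7-C9 measuring 2.18 Å at the transition state. For that contact, the forecast of 2.30 Å for N7-C9 is 0.12 Å longer than the calculated value and counts as a hit. The second contact comes out as N6-C1 measuring 2.17 Å. The forecast of 2.12 Å for N6-C1 is 0.05 Å shorter than the calculated value and counts as a hit. For reference, the finished ring shows N7-C9 measuring 1.47 Å at the product end of the path and N6-C1 measuring 1.49 Å.

Next question: how far have the bonds come? A note on definitions: the charges are IAO charges and the bond orders are of Wiberg's kind, in the IAO basis, at B3LYP-D3(BJ)/def2-SVP. Setting the two new bonds side by side, the bond order of N7-C9 at the transition state, 0.32, and that of N6-C1, 0.33, are about the same. The bonds that give up order show a bond order of 1.39 for N7-N5 at the transition state, a bond order of 1.57 for C9-C1 and a bond order of 2.14 for N5-N6, though this last bond is drawn double in both reactant and product and only its computed order falls. The calculation also reports a synchronicity of 0.97 at the transition state. Counted as progress, on average the two forming bonds stand at 33% of their change in bond order at the transition state. Regarding where the saddle point sits along the path, the blind forecast that the transition state would be central does not hold: the transition state is early.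

What does it cost to get there? Convention for the energies: unless something else is named, an energy here is an electronic energy at ωB97M-V/def2-TZVP on geometries from B3LYP-D3(BJ)/def2-SVP in the gas phase, and a barrier is counted from the complex of the two partners. Splitting the climb into its parts, the 20.8 kcal/mol of electronic energy to distort partner A, the 6.3 kcal/mol of electronic energy to distort partner B and the electronic interaction energy of -15.5 kcal/mol between them add up to the barrier of 11.6 kcal/mol in electronic energy above the separated molecules at B3LYP-D3(BJ)/def2-SVP in the gas phase. Between the two molecules, the electronic distortion energy of partner B at B3LYP-D3(BJ)/def2-SVP in the gas phase, 6.3 kcal/mol, is smaller than that of partner A, 20.8 kcal/mol. On the orbital side, the gap from the HOMO of partner B to the LUMO of partner A at B3LYP-D3(BJ)/def2-SVP, 5.5 eV, is smaller than the gap from the HOMO of partner A to the LUMO of partner B at B3LYP-D3(BJ)/def2-SVP, 7.9 eV. At the far end of the path the ring closure comes with a -30.1 kcal/mol reaction energy in electronic energy between the minima at the two ends of the path at ωB97M-V/def2-TZVP//B3LYP-D3(BJ)/def2-SVP in the gas phase. The height itself is a 21.1 kcal/mol barrier in electronic energy above the complex of the two partners at ωB97M-V/def2-TZVP//B3LYP-D3(BJ)/def2-SVP in the gas phase. On this number, the blind forecast of 21.0 kcal/mol for the barrier in electronic energy above the complex of the two partners at ωB97M-V/def2-TZVP//B3LYP-D3(BJ)/def2-SVP in the gas phase lies 0.1 kcal/mol under the calculated value and counts as a hit.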